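`C=C/[CH:5]=[N+:1](/C)[CH2-:7].CO[C:8]#[CH:4]>>C=C[C@@H:5]1[N:1](C)[CH2:7][CH:4]=[C:8]1OC`

`C=C/[CH:5]=[N+:1](/C)[CH2-:7].CC[C:8]#[CH:4]>>C=C[C@@H:5]1[N:1](C)[CH2:7][CH:4]=[C:8]1CC`

Taken from left to right as drawn, the one reaction is a 1,3-dipolar cycloaddition of an azomethine ylide to an alkyne and so is the other.

The single change between the two structures is the group on C8: a methoxy group, bound through its oxygen, in the methoxy member, and an ethyl group, bound through its methylene carbon, in the ethyl member. On the left-hand side of each reaction stand two molecules. One is the azomethine ylide: N1 carries a methyl group and a positive formal charge, is double-bonded to C5 and singly bonded to C7, a methylene end with a negative formal charge, and C5 carries a vinyl group. The other is a terminal alkyne with the triple bond C8-C4, and C4 bears hydrogen. On the right-hand side stands one uncharged molecule with a five-membered ring of N1, C5, C8, C4 and C7. It has two bonds that the left-hand side lacks, C5-C8 and C7-C4. No connection between labelled atoms is gone. C5-N1 drops to a single bond, and C8-C4 is a double bond on this side. The changed group stands directly on C8, an atom whose bonds change: on the left-hand side at one end of the alkyne, on the right-hand side on the ring carbon bonded to C5 and C4.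

One definition serves both members: right-hand side less left-hand side, taken between the separate, relaxed molecules of the two sides; what is compared throughout is the electronic reaction energy at B3LYP-D3(BJ)/def2-SVP; structures are not part of the comparison: reactants and products are the gas-phase ones in both media; reaction energies are ranked with their signs, the more negative being the lower, and not ranked at 1.0 kcal/mol or less apart. The methoxy member's reaction energy in the gas phase amounts to -87.3 kcal/mol, the ethyl member's to -77.3 kcal/mol; the difference comes to 10.0 kcal/mol, and the lower value belongs to the methoxy member. For the reaction energy in a conductor-like polarizable continuum model of toluene the calculation returns -84.6 kcal/mol for the methoxy member and -74.7 kcal/mol for the ethyl member: a difference of 9.9 kcal/mol, and the methoxy member lies lower. The difference, the ethyl member's reaction energy less the methoxy member's, is itself a reaction energy: that of a formal exchange, the ethyl member's reaction run forwards and the methoxy member's run backwards. On going from the gas phase to the conductor-like model of toluene the reaction energy of the methoxy member shifts by +2.7 kcal/mol, the one of the ethyl member by +2.6 kcal/mol; the difference reads +10.0 kcal/mol in the gas phase and +9.9 kcal/mol in the conductor-like model of toluene and so changes by 0.1 kcal/mol. The count for this class covers 545 pairs built from 374 reactions: 0.4 kcal/mol is the median size of a difference's change, 2.3 kcal/mol that of a reaction energy's shift; in eight pairs out of ten the change is 0.8 kcal/mol or less; 468 pairs can be ranked in the gas phase, and in the conductor-like model of toluene the ranking is unchanged in 462, reversed in none and lost, as too close, in 6; this pair is part of that count. In the case of one more pair from this class, estimate the difference in the conductor-like model of toluene by the one in the gas phase; eight times out of ten the two lie within 0.8 kcal/mol; the lower member stays the lower in 462 of 468 pairs that can be ranked; single reaction energies are shifted at least twice as much, 2.3 kcal/mol against 0.4 kcal/mol in the median; the counts compare one setting with the other and give no verdict on the continuum model. This pair's own difference changes by 0.1 kcal/mol between the two settings, within the rule's 0.8 kcal/mol; and the methoxy member keeps the lower reaction energy from the gas phase to the conductor-like model of toluene.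

How often such an estimate holds was counted on some computed cases of the class; for further cases it may hold less often.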